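We start at the reactant end of the path, with the two molecules as drawn on the board: `O=[C:6]=[C:9](F)F.CN(C)C(=O)[C:1]#[C:5]C(F)(F)F>>CN(C)C(=O)[C:1]1=[C:5](C(F)(F)F)[C:9](F)(F)[C:6]1=O`. Take the left-hand molecule. C6 carries the oxygen and is doubly bonded to C9, and C9 carries two fluorines. Now the right-hand molecule. C1 and C5 are joined by a triple bond, C1 carries the dimethylamide group, and C5 carries the trifluoromethyl group. Reading across the arrow, we find C9 joined to C5 and C6 joined to C1, so two bonds form. C9-C6 drops to a single bond, and C1-C5 drops to a double bond. The two fluorines stay on C9, and the oxygen stays on C6. The product holds a four-membered ring, with the dimethylamide group and the trifluoromethyl group on its double bond.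

As drawn, from left to right, this step is a [2+2] cycloaddition of a ketene with an alkyne to a cyclobutenone.

Let us walk along the path with those bonds in view, and put our conventions on the board. Here the level is B3LYP-D3(BJ)/def2-SVP in the gas phase, energies are told in electronic energy and a barrier is measured from the complex of the two partners, save where something else is named. The bond orders are of Wiberg's kind, in the IAO basis.

The pairs of atoms to watch are C9 with C5 and C6 with C1: the point at 1% of the stretch of the path in which the bonds change has an electronic energy at B3LYP-D3(BJ)/def2-SVP in the gas phase of 7.5 kcal/mol above the complex of the two partners, with 2.88 Å for C9-C5 (bond order 0.02), 2.39 Å for C6-C1 (0.09).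

Where on the stretch does the transition state lie? The transition state comes at 15% of the stretch of the path in which the bonds change.

How high is that transition state? The calculation has an 11.6 kcal/mol barrier in electronic energy above the complex of the two partners at B3LYP-D3(BJ)/def2-SVP in the gas phase. Beside it on the board we write a 15.2 kcal/mol barrier in electronic energy above the complex of the two partners at ωB97M-V/def2-TZVP//B3LYP-D3(BJ)/def2-SVP in the gas phase.

How far have the two new bonds come at that transition state? At the transition state the two forming bonds stand, on average, at 23% of their change in bond order; under 40% counts as early and over 60% as late, so it is early; the per cent of the stretch measures something else, the place on the way.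

And do C6-C1 and C9-C5 change together or one after the other? Along the path C6-C1 changes before C9-C5. We can put a place on each of them: C6-C1 reaches half of its change at 19% of the stretch of the path in which the bonds change, and C9-C5 reaches half of its change at 62% of that stretch. The path runs in two stages through a single transition state, with no minimum between them.

Now we look at C9-C5 and C6-C1 once more, in the last of our two snapshots: the point at 99% of the stretch of the path in which the bonds change has an electronic energy at B3LYP-D3(BJ)/def2-SVP in the gas phase of 33.9 kcal/mol below the complex of the two partners, with 1.62 Å for C9-C5 (bond order 0.89), 1.51 Å for C6-C1 (0.94).

The point at 99% of that stretch is not the path's end: its energy stands 33.1 kcal/mol above the minimum at the product end of the path. The step as a whole comes with a -67.0 kcal/mol reaction energy in electronic energy between the minima at the two ends of the path at B3LYP-D3(BJ)/def2-SVP in the gas phase.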